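In `FC(F)(F)c1ccc([N:2]=[N+:3]=[N-:7])cc1.CNC(=O)[CH:1]=[CH2:4]>>CNC(=O)[C@H:1]1[N:7]=[N:3][N:2](c2ccc(C(F)(F)F)cc2)[CH2:4]1` two bonds have to be made, N2-C4 and N7-C1, while N2-N3 drops to a single bond and C4-C1 drops to a single bond. The step drawn here, read from left to right, is a 1,3-dipolar cycloaddition of an azide to an alkene. On the left stands an aryl azide: a benzene ring with a trifluoromethyl group and, para to it, a chain of three nitrogens. N2 is the nitrogen on the benzene ring, N3 is the middle one with the formal plus charge, and N7 is the end one with the formal minus charge. The other starting molecule is a small acrylic amide. Its methylene end, C4, is double-bonded to C1, and C1 carries one hydrogen and the carbonyl carbon of an amide whose nitrogen bears a methyl group and a hydrogen. On the right stands a single molecule built on a five-membered ring of three nitrogens and two carbons. Its ring atoms in sequence are C1, N7, N3, N2, C4. The ring's one double bond lies between N7 and N3, and the product as drawn has no formal charges. The methylene carbon C4 is bonded to the nitrogen that bears the aryl group, while the amide-bearing carbon C1 is bonded to N7, which has no substituent. C1 is also drawn as a stereocentre, with one defined configuration. By reaction energy is meant the difference between the separate, relaxed molecules of the two sides; both levels are run on one set of geometries, from B3LYP-D3(BJ)/def2-SVP; electronic energies in the gas phase are used throughout. This step's reaction energy is -30.7 kcal/mol at M06-2X/def2-TZVP and -33.6 kcal/mol at ωB97M-V/def2-TZVP: the reaction energy shifts by -2.9 kcal/mol. Within the class, over 636 counted steps, shifts run from -4.0 kcal/mol to -2.8 kcal/mol in eight cases of ten, with a median of -3.4 kcal/mol; this step, one of those counted, lies inside that span. For a further step in this class, its reaction energy at M06-2X/def2-TZVP less 3.4 kcal/mol stands for the one at ωB97M-V/def2-TZVP, allowing 0.6 kcal/mol (how far the span above reaches from its median); that margin is on the change of level alone. Applied to this step, the rule turns -30.7 kcal/mol into -34.1 kcal/mol (less 3.4 kcal/mol), against -33.6 kcal/mol at ωB97M-V/def2-TZVP; the difference, 0.5 kcal/mol, is inside the margin.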